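Which groups sit on the reacting atoms? In `CC[C:7]#[N+:8][O-:4]` an ethyl group sits on C7, C7 is joined to N8, and N8 carries the terminal O4. In `C/[CH:5]=[CH:9]/C(F)(F)F` the double bond joins C5, which bears a methyl group, to C9, which bears a trifluoromethyl group. Each alkene carbon has one hydrogen and one substituent, so the two ends of the alkene differ only in that substituent.

Which bonds must be made? C7 and O4 each gain a new bond, and a five-membered ring closes through N8. Two pairings exist. Path 1 is `CC[C:7]#[N+:8][O-:4].C/[CH:5]=[CH:9]/C(F)(F)F>>CC[C:7]1=[N:8][O:4][C@H:9](C(F)(F)F)[C@H:5]1C`, where C7-C5 forms and O4-C9 forms. Path 2 is `CC[C:7]#[N+:8][O-:4].C/[CH:5]=[CH:9]/C(F)(F)F>>CC[C:7]1=[N:8][O:4][C@H:5](C)[C@H:9]1C(F)(F)F`, where C7-C9 forms and O4-C5 forms. In both, C5-C9 drops to a single bond and C7-N8 drops to a double bond. Both paths start from the same two molecules and end in isomeric rings.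

What would one expect from these structures alone? The forecaster reasoned that O4 would be the nucleophilic end of the dipole and C7 its electrophilic end. The forecaster thought that the trifluoromethyl group would make C9 the electrophilic alkene carbon, and it thought that the methyl group would make C5 the nucleophilic one, but this is probably mistaken, as in the usual picture these groups make C5 the electrophilic carbon and C9 the nucleophilic one. On the forecaster's premise, the matched pairing would be O4 with C9 and C7 with C5. The forecaster argued that the larger trifluoromethyl group should go to the oxygen-bonded carbon, and it argued that this again meant path 1. The forecaster expected that path 1 would have the lower barrier, and it expected a clear gap between the two paths.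

Energies are given in electronic energy at ωB97M-V/def2-TZVP//B3LYP-D3(BJ)/def2-SVP in the gas phase and a barrier is counted from the separated molecules, unless something else is named. On the ordering of the two barriers, the blind forecast that path 1 would have the lower barrier does not hold: the barrier in electronic energy above the separated molecules at ωB97M-V/def2-TZVP//B3LYP-D3(BJ)/def2-SVP in the gas phase on path 1, 14.7 kcal/mol, is higher than that on path 2, 11.9 kcal/mol. The blind forecast of 2.5 kcal/mol for the gap by which path 1 would lie below the other, both barriers taken in electronic energy above the separated molecules at ωB97M-V/def2-TZVP//B3LYP-D3(BJ)/def2-SVP in the gas phase, came out 5.3 kcal/mol too large.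

What then is the separation itself? The barrier in electronic energy above the separated molecules at ωB97M-V/def2-TZVP//B3LYP-D3(BJ)/def2-SVP in the gas phase of path 1 lies 2.8 kcal/mol above that of path 2, and path 2 is favoured over path 1, of the paths computed.

The barriers leave open what the saddle points look like. The charges are IAO charges and the bond orders are of Wiberg's kind, in the IAO basis, at B3LYP-D3(BJ)/def2-SVP. Where on the path do the two saddle points sit? The transition state is early in both paths. How far has each path come at that point? The two paths are about the same in the mean share of their change in bond order that the two forming bonds have made, the charge on C7 and the charge on O4, all at the transition state.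

Then what differs between them? How evenly do the two forming bonds progress? The synchronicity at the transition state of path 2, 0.95, is larger than that at the transition state of path 1, 0.85.

And where does charge sit on the alkene carbons? Path 1 shows a charge of -0.13 e on C5 at the transition state of path 1 and a charge of -0.18 e on C9. Path 2 shows a charge of -0.05 e on C5 at the transition state of path 2 and a charge of -0.24 e on C9.

What energy separates the two rings once they are made? The reaction energy in electronic energy between the separate, relaxed molecules of the two sides at ωB97M-V/def2-TZVP//B3LYP-D3(BJ)/def2-SVP in the gas phase on path 2, -49.8 kcal/mol, is lower than that on path 1, -48.0 kcal/mol.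

What do the energies from the method used for the geometries give? The barrier in electronic energy above the separated molecules at B3LYP-D3(BJ)/def2-SVP in the gas phase on path 1, 10.1 kcal/mol, is higher than that on path 2, 7.0 kcal/mol.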